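Two small reacting units meet in `[CH:9]#[N+:6][NH-:8].COc1ccc(S(=O)(=O)[C:3]#[N:2])cc1>>COc1ccc(S(=O)(=O)[c:3]2[nH:8][n:6][cH:9][n:2]2)cc1`. In `[CH:9]#[N+:6][NH-:8]`, C9 carries one hydrogen and is triple-bonded to N6, the atom with the formal positive charge. N8, bonded to N6, carries the other hydrogen and the formal negative charge. In `COc1ccc(S(=O)(=O)[C:3]#[N:2])cc1`, C3 of the cyano group is bonded directly to the sulfur of a sulfonyl group, and that sulfur also bears a benzene ring with a methoxy group para to it. N2 is the terminal atom of the cyano group and carries no substituent. Two bonds form, C9-N2 and N8-C3. The product `COc1ccc(S(=O)(=O)[c:3]2[n:2][cH:9][n:6][nH:8]2)cc1` has a five-membered ring running through C3, N8, N6, C9 and N2, with the sulfonyl group on C3 and a hydrogen on each of N8 and C9.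

The step drawn here, read from left to right, is a 1,3-dipolar cycloaddition of a nitrile imine to a nitrile.

The drawing says nothing about energy. How high is the saddle point between these partners? Is that height one number or several, and what does each choice of energy do to it?

Throughout, barriers are counted from the separated molecules; unless something else is named they are given in electronic energy, in the gas phase, at ωB97M-V/def2-TZVP//B3LYP-D3(BJ)/def2-SVP. The starting figure is a 3.5 kcal/mol barrier in electronic energy above the separated molecules at ωB97M-V/def2-TZVP//B3LYP-D3(BJ)/def2-SVP in the gas phase.

The vibrations enter next, through the zero-point term. With that term, the step has a 4.8 kcal/mol barrier in electronic energy with zero-point energy above the separated molecules at ωB97M-V/def2-TZVP//B3LYP-D3(BJ)/def2-SVP in the gas phase. Stated as a shift, going from electronic energy to electronic energy with zero-point energy at B3LYP-D3(BJ)/def2-SVP in the gas phase raises the barrier, counted from the separated molecules, by 1.3 kcal/mol.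

The enthalpy of activation is the difference in enthalpy between the transition state and the separated reactants, which adds thermal energy and a pressure-volume term to the electronic and zero-point energies. For this saddle point, the calculation arrives at a 4.1 kcal/mol barrier in enthalpy above the separated molecules at ωB97M-V/def2-TZVP//B3LYP-D3(BJ)/def2-SVP in the gas phase. As a shift, going from electronic energy to enthalpy at B3LYP-D3(BJ)/def2-SVP in the gas phase moves the barrier, counted from the separated molecules, by 0.6 kcal/mol, which counts as about the same.

What happens once the thermal terms of a free energy are included? The step then has a 16.5 kcal/mol barrier in free energy (harmonic, 1 atm) above the separated molecules at ωB97M-V/def2-TZVP//B3LYP-D3(BJ)/def2-SVP in the gas phase. Stated as a shift, going from electronic energy to free energy (harmonic, 1 atm) at B3LYP-D3(BJ)/def2-SVP in the gas phase raises the barrier, counted from the separated molecules, by 13.0 kcal/mol.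

The low modes are the next choice. Treated after Grimme, they give a 17.2 kcal/mol barrier in free energy (low modes after Grimme, 1 atm) above the separated molecules at ωB97M-V/def2-TZVP//B3LYP-D3(BJ)/def2-SVP in the gas phase. The matching shift is a separate statement: going from electronic energy to free energy (low modes after Grimme, 1 atm) at B3LYP-D3(BJ)/def2-SVP in the gas phase raises the barrier, counted from the separated molecules, by 13.7 kcal/mol.

The remaining choice is the standard state. Counted per concentration, the step has a 14.6 kcal/mol barrier in free energy (harmonic, 1 M) above the separated molecules at ωB97M-V/def2-TZVP//B3LYP-D3(BJ)/def2-SVP in the gas phase, and with the Grimme treatment it has a 15.3 kcal/mol barrier in free energy (low modes after Grimme, 1 M) above the separated molecules at ωB97M-V/def2-TZVP//B3LYP-D3(BJ)/def2-SVP in the gas phase. As shifts, going from electronic energy to free energy (harmonic, 1 M) at B3LYP-D3(BJ)/def2-SVP in the gas phase raises the barrier, counted from the separated molecules, by 11.1 kcal/mol, and going from electronic energy to free energy (low modes after Grimme, 1 M) at B3LYP-D3(BJ)/def2-SVP in the gas phase raises the barrier, counted from the separated molecules, by 11.8 kcal/mol.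

Where does the step lead? The step has a -82.8 kcal/mol reaction energy in electronic energy between the minima at the two ends of the path at B3LYP-D3(BJ)/def2-SVP in the gas phase. It also has a -87.6 kcal/mol reaction energy in electronic energy between the minima at the two ends of the path at ωB97M-V/def2-TZVP//B3LYP-D3(BJ)/def2-SVP in the gas phase.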